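Start with me at the reactant end of the path, where no bond has started to change. The reaction as drawn is `CC[C:1]#[N+:9][CH2-:8].C/[CH:3]=[CH:6]\C(F)(F)F>>CC[C:1]1=[N:9][CH2:8][C@H:3](C)[C@@H:6]1C(F)(F)F`. As drawn, from left to right, this step is a 1,3-dipolar cycloaddition of a nitrile ylide to an alkene.

What do you have in front of you? Two molecules. The first is `[CH2-:8][N+:9]#[C:1]CC`, and its three reacting atoms run C8, N9 and C1. C8 is a methylene end, with two hydrogens and the formal negative charge. N9 stands in the middle and carries the formal positive charge. C1 is triple-bonded to N9 and bears an ethyl group. The second molecule is `C/[CH:3]=[CH:6]\C(F)(F)F`, and its reacting atoms are the two carbons of the double bond, C3 and C6. C3 bears one hydrogen and a methyl group. C6 bears one hydrogen and a trifluoromethyl group, so three fluorines sit on the carbon next to C6.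

Which bonds have to change on the way across? Put the two ends of the reaction side by side and read them off. C1-C6 forms. C8-C3 forms. Two bonds form in the same step, and they tie the two outer atoms of the first molecule to the two alkene carbons. C6-C3 drops to a single bond. As drawn, no bond breaks. The triple bond between carbon and nitrogen appears in the product as a double bond.

Where do the groups end up? C1 keeps its ethyl group and is now bonded to C6, which keeps its trifluoromethyl group, so these two substituents stand on neighbouring ring atoms. C8 keeps its two hydrogens and is now bonded to C3, which keeps its methyl group. C3 and C6 each carry four different groups in the product as drawn. The product is `CCC1=NC[C@H](C)[C@@H]1C(F)(F)F`, a neutral molecule with a five-membered ring of four carbons and one nitrogen.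

So you know what must happen between the two ends. Now ask the question of this case: how far have the two new bonds come when the path reaches its saddle point?

How far a bond has come means the share that it has made of its change in Wiberg bond order between the path's two ends; energies are electronic, at B3LYP-D3(BJ)/def2-SVP, in the gas phase, counted from the complex of the two partners. 5.4 kcal/mol up to the saddle point, -66.7 kcal/mol from end to end of the path. At the saddle point C1-C6 measures 2.46 Å (bond order 0.19) and C8-C3 measures 2.53 Å (bond order 0.23). There the two forming bonds have come 21% of their way on the mean; in its class, 171 steps computed alike, the median is 23% and eight of ten lie between 17% and 27%: this step lies inside that span. Cut in two at their median reaction energy, -61.9 kcal/mol, these steps part so: the more downhill half has its saddle points at a median of 22%, the other half at 24%: in this class the bonds have come less far at the saddle points of the more downhill steps; this step is of the more downhill half. Three classes computed alike, in the order of their median reaction energies, each with that median and with the median of how far the bonds have come at its saddle points: this step's class, 171 steps: -61.9 kcal/mol, 23%; a [2+2] cycloaddition of two ketenes to a cyclobutane-1,3-dione, 37 steps: -27.5 kcal/mol, 39%; a [2+2] cycloreversion of a beta-lactone to a ketene and a carbonyl compound, 167 steps: +25.3 kcal/mol, 62%. A next step of this step's class has 6 points to allow for around the class's median: eight of ten or more of its steps keep within that; less far the more downhill that next step is. B3LYP-D3(BJ)/def2-SVP puts this step's reaction energy too high: on the same geometries ωB97M-V/def2-TZVP gives -74.5 kcal/mol. At ωB97M-V/def2-TZVP the median reaction energy for this step's class would be about -70 kcal/mol in place of -61.9 kcal/mol.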